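In `Cc1cccc[c:8]1[O:5]/[C:1](C)=[N:9]/C>>Cc1cccc[c:8]1[N:9](C)[C:1](C)=[O:5]`, the bond to be made is C8-N9 and the bond to be broken is C8-O5. The step drawn here, read from left to right, is a Chapman rearrangement.

What does the reactant hold at these atoms? It is one neutral molecule built on a benzene ring of six carbons. C8 is one of those ring carbons, and it carries O5. The ring carbon next to C8 carries a methyl group, and the other four ring carbons each carry a hydrogen. O5 links the ring to C1, and C1 carries a methyl group and a double bond to N9, so the reactant is an aryl imidate. N9 carries a methyl group of its own. Read along the chain, the four reacting atoms run C8, O5, C1, N9, with C8 at one end and N9 at the other.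

Which other bonds change? O5-C1 rises to a double bond, and C1-N9 drops to a single bond. Neither of these two bonds is lost: C1 stays joined to O5 and to N9, and it keeps its methyl group. C8 stays in the benzene ring, and the methyl group stays on the neighbouring ring carbon.

What is new in the product? It is an isomer of the reactant, a neutral amide. The ring now bears nitrogen at C8 in place of oxygen. N9 bears three carbons: C8, C1 and its methyl group. O5 is a carbonyl oxygen, bonded to C1 alone.

In this class one molecule passes through the saddle point; level, geometries and harmonic frequencies: B3LYP-D3(BJ)/def2-SVP, gas phase; both barriers count from the reactant at its lowest located minimum. Added here is the change in zero-point energy, the energy that a molecule's vibrations keep even at absolute zero. 41.5 kcal/mol in electronic energy, 39.8 kcal/mol with zero-point energy: a correction of -1.7 kcal/mol. 127 reactions of the class are counted: their median correction is -1.7 kcal/mol, and four of five run from -1.9 kcal/mol to -1.4 kcal/mol. Among these reactions a correction of -1.7 kcal/mol brought the electronic barrier to the one with zero-point energy, within a margin of 0.3 kcal/mol, in at least four cases in five. 41.5 kcal/mol less 1.7 kcal/mol leaves 39.8 kcal/mol; computed: 39.8 kcal/mol; the gap, 0.0 kcal/mol, lies inside the margin.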